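In `FC[C:3][F:6].CC[SiH3:7]>>CC[SiH2:7][C@@H:3](CF)[F:6]`, the bonds to be made are C3-Si7 and C3-H7, and the bond to be broken is Si7-H7. As drawn, from left to right, this step is an insertion of a singlet carbene into the Si-H bond of a hydrosilane. The carbene `[F:6][C:3]CF` is a two-carbon molecule: its divalent carbon C3 carries F6 and a fluoromethyl group. The hydrosilane `CC[SiH3:7]` has an ethyl group on Si7 and, besides H7, two other hydrogens on that silicon. The single product, `CC[SiH2:7][C@H:3]([F:6])CF`, joins both molecules. In it C3 is a tetravalent carbon bearing four different substituents, namely Si7, the former H7, F6 and the fluoromethyl group, and the drawing gives this centre a defined configuration. H7 passes from Si7 to C3. On Si7, C3 takes the place of H7. Only the level of the energy changes: the geometries are those of B3LYP-D3(BJ)/def2-SVP; the energies are electronic, in the gas phase; a reaction energy is the difference between the separate, relaxed molecules of the two sides. From M06-2X/def2-TZVP to ωB97M-V/def2-TZVP this step's reaction energy goes from -85.3 kcal/mol to -82.9 kcal/mol; the shift is +2.4 kcal/mol. Within the class, over 39 counted steps, the shift has its median at +1.9 kcal/mol; +1.4 kcal/mol to +2.4 kcal/mol holds eight of ten; this step, one of those counted, lies at the upper end of that span. With a further step of this class in hand, add 1.9 kcal/mol to its reaction energy at M06-2X/def2-TZVP to estimate the one at ωB97M-V/def2-TZVP, usually to within 0.5 kcal/mol, that span's farthest reach from its median; the margin tells how well the one level can stand in for the other in this class, not how accurate either is. For this step the rule yields -85.3 kcal/mol plus 1.9 kcal/mol, that is -83.4 kcal/mol, against -82.9 kcal/mol at ωB97M-V/def2-TZVP; the difference, 0.5 kcal/mol, is inside the margin.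

How often such an estimate holds was counted on some computed cases of the class; for further cases it may hold less often.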